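The bonds to be made and broken are named by the atom labels of the reaction as drawn, `C/[N:4]=[CH:6]/C.C[CH2:3][O:2]N>>C[N:4]([CH:6](C)[O:2]N)[CH2:3]C`. The class of this step gathers steps that start from two molecules, drawn from a public data set and recomputed alike, in each of which, as here, a carbon-nitrogen bond forms, a carbon-oxygen bond forms, a carbon-oxygen bond breaks and a carbon-nitrogen double bond becomes a single bond. The class takes in which changing bonds share an atom and leaves out all else in a structure; in size the members go up to 10 non-hydrogen atoms. C3-N4 forms, O2-C6 forms, C3-O2 breaks and C6-N4 drops to a single bond. One molecule is an imine, `C/[CH:6]=[N:4]/C`: N4 carries a methyl group and is double-bonded to C6, which carries a methyl group and one hydrogen. The other molecule is ethoxyamine, `C[CH2:3][O:2]N`, in which O2 links the methylene carbon C3 of an ethyl group to an amino group. C3 carries the methyl group of that ethyl chain and two hydrogens. At the saddle point C3, O2, C6 and N4 form a ring of four atoms. The product, `C[CH2:3][N:4](C)[CH:6](C)[O:2]N`, is a tertiary amine in which N4 now bears a methyl group, the ethyl group and C6. C6 now bears N4, O2, a methyl group and one hydrogen, and O2 links C6 to the amino group. The geometries come from B3LYP-D3(BJ)/def2-SVP; the barriers, electronic energies in the gas phase, count from the separated molecules. +7.5 kcal/mol: by so much this step's barrier moves from B3LYP-D3(BJ)/def2-SVP, 65.4 kcal/mol, to ωB97M-V/def2-TZVP, 72.9 kcal/mol. The class's own record, 70 steps computed alike: a median move of +4.3 kcal/mol, eight of ten from +2.3 kcal/mol to +7.9 kcal/mol: this step lies inside that span. To estimate the barrier at ωB97M-V/def2-TZVP of a next step computed alike, take its barrier at B3LYP-D3(BJ)/def2-SVP, add the median of the class and keep 3.6 kcal/mol as allowance; eight of ten or more of the counted steps lay inside. If nothing is added, this step's barrier at B3LYP-D3(BJ)/def2-SVP is 7.5 kcal/mol off the one at ωB97M-V/def2-TZVP; the sum with the median, 69.7 kcal/mol, is 3.2 kcal/mol off, within the allowance. This step belongs to the 70 steps counted.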